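Student: How high is the barrier for splitting `CCOCC1CC1` into a carbene and cyclopropane, and how close can one come to it from the drawing alone?

Let us begin with what the forecaster could see. It had the labelled reaction, `CC[O:9][CH2:4][CH:1]1CC1>>CC[O+:9]=[CH-:4].C1C[CH2:1]1`, the list of bonds that change, and the name of the method. It had no energy, no length and no bond order from the calculation.

The drawing itself says this. C4 carries the ethoxy oxygen O9, the hydrogen H4 and the ring carbon C1. C4-C1 breaks, C4-H4 breaks, and C1-H4 forms. The products are `[CH-:4]=[O+:9]CC` and `C1C[CH2:1]1`, and the three-membered carbon ring appears on both sides of the arrow. The reacting atoms C4, H4 and C1 themselves close a ring of three at the transition state.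

Now the reasoning. The forecaster pictured the step as the reverse of a carbene inserting into a ring carbon-hydrogen bond. It reasoned that two bonds are given up while only one new bond and a partial pi bond from oxygen are won, so the step should cost a great deal of energy. The forecaster thought that the reverse insertion would have a barrier of its own, because a carbene supported by an oxygen lone pair should be a poorer electrophile. The forward barrier was therefore expected to be the reaction energy plus that reverse barrier. From the energy cost the forecaster inferred that the transition state should look like the products. It expected C4-C1 to be very stretched there, and it expected H4 to have moved away from C4 toward C1.

Then the calculation. At the saddle point it gives lengths of 1.38 Å for C1-H4 and 1.22 Å for C4-H4 and 2.22 Å for C4-C1 at the transition state. For reference, the starting ether has C4-H4 measuring 1.11 Å at the reactant end of the path and C4-C1 measuring 1.51 Å. A word on definitions: the charges are IAO charges and the bond orders are of Wiberg's kind, in the IAO basis, at B3LYP-D3(BJ)/def2-SVP. On how far the bonds have come, on average the three forming and breaking bonds stand at 39% of their change in bond order at the transition state. The motion across the saddle point has a single imaginary frequency of 1164i cm-1, and the path runs in one stage.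

For the energies a convention is needed: barriers are counted from the minimum at the reactant end of the path; unless something else is named they are given in electronic energy, in the gas phase, at ωB97M-V/def2-TZVP//B3LYP-D3(BJ)/def2-SVP. The calculation gives a reaction energy of 66.9 kcal/mol in electronic energy between the minima at the two ends of the path at ωB97M-V/def2-TZVP//B3LYP-D3(BJ)/def2-SVP in the gas phase. The climb comes out as an 89.3 kcal/mol barrier in electronic energy above the minimum at the reactant end of the path at ωB97M-V/def2-TZVP//B3LYP-D3(BJ)/def2-SVP in the gas phase.

Now the guesses, one by one. On the energy, the blind forecast of 78.0 kcal/mol for the barrier in electronic energy above the minimum at the reactant end of the path at ωB97M-V/def2-TZVP//B3LYP-D3(BJ)/def2-SVP in the gas phase came out 11.3 kcal/mol too low. On the carbon-carbon distance, the blind forecast of 2.15 Å for C4-C1 at the transition state came out 0.07 Å too short, which counts as a hit. On the bond to the migrating hydrogen, the forecast of 1.45 Å for C4-H4 came out 0.23 Å too long. On the character of the saddle point, the blind forecast that the transition state would be late does not hold: the transition state is early.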